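What can be read off the drawing, before any calculation? The reaction is `COc1ccc([CH:9]=[N+:3]=[N-:1])cc1.FC(F)[C:7]#[CH:4]>>COc1ccc([C@H:9]2[N:3]=[N:1][C:7](C(F)F)=[CH:4]2)cc1`. The diazo compound `COc1ccc([CH:9]=[N+:3]=[N-:1])cc1` carries a para-methoxyphenyl group and a hydrogen on C9, and the alkyne `[CH:4]#[C:7]C(F)F` has a hydrogen on C4 and a difluoromethyl group on C7. Two bonds form, C9-C4 and N1-C7. A ring of five atoms closes. The second member takes the alkyne `[CH:4]#[C:7]c1ncco1`: the diazo compound stays, and the group on C7 becomes oxazol-2-yl, joined through the ring carbon that stands between oxygen and nitrogen. The one change sits directly on an atom that gains a bond.

What would one expect from the structures alone? The forecaster reasoned that the barrier depends mainly on how well the alkyne accepts electron density from the dipole. The difluoromethyl group should pull inductively and offer no conjugation. The conjugated oxazol-2-yl ring should lower the acceptor orbital of the alkyne more effectively and should concentrate it on C4. The forecaster expected the oxazol-2-yl member to have the lower barrier and guessed a definite size for the gap.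

Unless something else is named, barriers are counted from the separated molecules and given in electronic energy, in the gas phase, at ωB97M-V/def2-TZVP//B3LYP-D3(BJ)/def2-SVP. The blind forecast that the oxazol-2-yl member would have the lower barrier does not hold: the barrier in electronic energy above the separated molecules at ωB97M-V/def2-TZVP//B3LYP-D3(BJ)/def2-SVP in the gas phase for the oxazol-2-yl member, 13.0 kcal/mol, is higher than that for the difluoromethyl member, 11.7 kcal/mol. On the size of the gap, the blind forecast of 2.5 kcal/mol for the gap by which the oxazol-2-yl member would lie below the other, both barriers taken in electronic energy above the separated molecules at ωB97M-V/def2-TZVP//B3LYP-D3(BJ)/def2-SVP in the gas phase, came out 3.8 kcal/mol too large. What, then, does the change of group do to the barrier? The barrier in electronic energy above the separated molecules at ωB97M-V/def2-TZVP//B3LYP-D3(BJ)/def2-SVP in the gas phase of the oxazol-2-yl member lies 1.3 kcal/mol above that of the difluoromethyl member.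

What has to be known next is the shape of each transition state. The varied group stands on C7. The bond to ask about is then N1-C7. In the optimised structures, N1-C7 at the transition state of the oxazol-2-yl member, 2.44 Å, is longer than that bond at the transition state of the difluoromethyl member, 2.34 Å. And C9-C4, at the other end of the alkyne? C9-C4 at the transition state of the oxazol-2-yl member, 2.15 Å, is shorter than that bond at the transition state of the difluoromethyl member, 2.22 Å.

The bond orders are of Wiberg's kind, in the IAO basis, at B3LYP-D3(BJ)/def2-SVP. How far have the forming bonds come by then? The mean share of their change in bond order that the two forming bonds have made at the transition state of the difluoromethyl member, 26%, and that at the transition state of the oxazol-2-yl member, 26%, are about the same, and the transition state is early in both members. How evenly do the two bonds change? The synchronicity at the transition state of the oxazol-2-yl member, 0.72, is smaller than that at the transition state of the difluoromethyl member, 0.84.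

Where does the step end? The reaction energy in electronic energy between the separate, relaxed molecules of the two sides at ωB97M-V/def2-TZVP//B3LYP-D3(BJ)/def2-SVP in the gas phase for the difluoromethyl member, -57.3 kcal/mol, and that for the oxazol-2-yl member, -56.6 kcal/mol, are about the same. And with the energies from the geometry optimisation itself? The barrier in electronic energy above the separated molecules at B3LYP-D3(BJ)/def2-SVP in the gas phase for the difluoromethyl member, 8.7 kcal/mol, is lower than that for the oxazol-2-yl member, 9.9 kcal/mol.

Does the N1-C7 distance at the transition state go along with the barrier?

In this pair the lower barrier in electronic energy above the separated molecules at ωB97M-V/def2-TZVP//B3LYP-D3(BJ)/def2-SVP in the gas phase goes with the shorter N1-C7 distance at the transition state.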